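`o1[cH:3][cH:7][cH:4][cH:2]1.C[C:8](C=O)=[CH2:5]>>C[C@@:8]1(C=O)[C@@H:2]2O[C@@H:3]([CH:7]=[CH:4]2)[CH2:5]1`

`o1[cH:3][cH:7][cH:4][cH:2]1.C[C:8](C#N)=[CH2:5]>>C[C@@:8]1(C#N)[C@@H:2]2O[C@@H:3]([CH:7]=[CH:4]2)[CH2:5]1`

Read from left to right, both reactions drawn here are of one class: each is a Diels-Alder reaction.

In both the formyl member and the cyano member, the diene is furan and the same bonds change. Furan is a five-membered ring of one oxygen and four carbons, running C2, C4, C7, C3 from one side of the oxygen to the other; C2 and C3 are the two carbons bonded to that oxygen. The partner in each case is an alkene whose methylene end, C5, is double-bonded to C8, and C8 also carries a methyl group. Two bonds form: C3-C5 and C2-C8. C3-C7, C4-C2 and C5-C8 each drop to a single bond, C7-C4 rises to a double bond, and no bond breaks outright. One group differs between the members. The formyl member has a formyl group on C8, which makes its partner methacrolein; the cyano member has a cyano group there, which makes its partner methacrylonitrile. This group therefore sits directly on a reacting atom, one that gains a bond. Each product is bicyclic: a six-membered carbon ring of C2, C4, C7, C3, C5 and C8, with the oxygen bridging C2 and C3. In each product, C8 is a quaternary carbon bearing the methyl group and the varied group.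

Each structure is the one optimised in the gas phase, with the solvent model added by a single-point calculation; for either member a barrier is the height above the separated molecules; no lower barrier is named where the two lie within 1.0 kcal/mol; all barriers here are electronic energies from one level, B3LYP-D3(BJ)/def2-SVP.

In the gas phase the calculation gives 17.4 kcal/mol for the formyl member and 17.8 kcal/mol for the cyano member: the two lie 0.4 kcal/mol apart, too close to call.

In a conductor-like polarizable continuum model of acetonitrile the barrier is 15.4 kcal/mol for the formyl member and 16.5 kcal/mol for the cyano member; between the two lies a gap of 1.1 kcal/mol, the formyl member being the lower.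

The formyl member's barrier moves by -2.0 kcal/mol from the gas phase to the conductor-like model of acetonitrile, the cyano member's by -1.3 kcal/mol; with its sign, as the cyano member's barrier less the formyl member's, the gap reads +0.4 kcal/mol and then +1.1 kcal/mol: a move of 0.7 kcal/mol.

Among 3,459 counted pairs that 3,704 reactions of the class form, 0.8 kcal/mol is the median size of a barrier's move and 0.4 kcal/mol that of a gap's; eight of ten gaps move by 1.0 kcal/mol or less; of the 2,014 pairs whose gap is called in the gas phase, the order in the conductor-like model of acetonitrile is the same in 1,714, the reverse in 3 and too close to call in 297; the count takes in this pair too.

Turning to a further pair of the class, the gap in the gas phase carries over to the conductor-like model of acetonitrile as it is, within 1.0 kcal/mol in eight cases of ten; a single barrier is another matter: its median move, 0.8 kcal/mol, is at least twice the gap's, 0.4 kcal/mol; the 1.0 kcal/mol comes from the spread of the gaps' moves and says nothing of the error of the continuum model.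

The gap of this pair moves by 0.7 kcal/mol, which lies within the 1.0 kcal/mol that covers eight cases of ten; the order of the two is too close to call in the gas phase and called in the conductor-like model of acetonitrile, with the formyl member the lower.

How often such an estimate holds was counted on some computed cases of the class; for further cases it may hold less often.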